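In `C1CC1[c:3]1[c:9]([O:11][CH2:2][CH:13]=[CH2:4])[cH:5][cH:12][cH:10][cH:1]1` an allyl ether hangs on ring carbon C9 through O11. The neighbouring ring carbon C3 carries a cyclopropyl group, and the other neighbour, C5, carries only hydrogen. The allyl chain runs from the methylene C2 on oxygen through C13 to the terminal methylene C4.

Which bonds must change to reach `C1CC1[C@@:3]1([CH2:4][CH:13]=[CH2:2])[C:9](=[O:11])[CH:5]=[CH:12][CH:10]=[CH:1]1`? C3-C4 forms and O11-C2 breaks. C9-O11 rises to a double bond, and C2-C13 rises to a double bond, while C13-C4 drops to a single bond. C3 ends as a quaternary carbon bearing both the cyclopropyl group and the allyl group, and the six-membered carbocycle is drawn as a dienone.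

What does the saddle point look like? There the atoms C3, C9, O11, C2, C13 and C4 make up a ring of six in a boat shape, while bonds of the carbocycle that also change lie outside that ring. This geometry, like the minima on both sides, was optimised at B3LYP-D3(BJ)/def2-SVP, and every other level named below is a single point on those geometries.

How is the energy counted? By this convention: what follows is electronic energy at B3LYP-D3(BJ)/def2-SVP in the gas phase wherever nothing else is named, with each barrier counted from the reactant at its lowest located minimum.

What does a change of level do to the barrier of this one step? Keeping the basis set of the geometry, set against B3LYP-D3(BJ)/def2-SVP, PBE0-D3(BJ)/def2-SVP//B3LYP-D3(BJ)/def2-SVP raises the barrier, counted from the reactant at its lowest located minimum, by 4.4 kcal/mol, both in electronic energy in the gas phase. For the remaining level, set against B3LYP-D3(BJ)/def2-SVP, M06-2X/def2-TZVP//B3LYP-D3(BJ)/def2-SVP raises the barrier, counted from the reactant at its lowest located minimum, by 8.7 kcal/mol, both in electronic energy in the gas phase.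

How high, then, is the barrier itself? The geometry's own level yields a barrier in electronic energy above the reactant at its lowest located minimum at B3LYP-D3(BJ)/def2-SVP in the gas phase that comes to 37.0 kcal/mol. The second level in the order taken above has a barrier in electronic energy above the reactant at its lowest located minimum at PBE0-D3(BJ)/def2-SVP//B3LYP-D3(BJ)/def2-SVP in the gas phase that comes to 41.5 kcal/mol. From the third comes a barrier in electronic energy above the reactant at its lowest located minimum at M06-2X/def2-TZVP//B3LYP-D3(BJ)/def2-SVP in the gas phase that comes to 45.7 kcal/mol.

And what separates the dienone from the ether? The calculation finds a reaction energy of 12.7 kcal/mol in electronic energy between the separate, relaxed molecules of the two sides at B3LYP-D3(BJ)/def2-SVP in the gas phase. Next stands a reaction energy of 12.6 kcal/mol in electronic energy between the separate, relaxed molecules of the two sides at PBE0-D3(BJ)/def2-SVP//B3LYP-D3(BJ)/def2-SVP in the gas phase. The series closes with a reaction energy of 13.5 kcal/mol in electronic energy between the separate, relaxed molecules of the two sides at M06-2X/def2-TZVP//B3LYP-D3(BJ)/def2-SVP in the gas phase.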